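`C1C[N+:5]([O-:1])=[CH:6]C1.CCC[C:3]#[N:7]`

Two bonds have to be made, C6-N7 and O1-C3, and none has to be broken outright, in the reaction `C1C[N+:5]([O-:1])=[CH:6]C1.CCC[C:3]#[N:7]>>CCC[C:3]1=[N:7][C@@H:6]2CCC[N:5]2[O:1]1`. As drawn, from left to right, this step is a 1,3-dipolar cycloaddition of a nitrone to a nitrile.

The nitrone `[O-:1][N+:5]1=[CH:6]CCC1` is a ring of five atoms: N5, C6 and three methylene groups. N5 carries the formal positive charge and bears O1, which carries the formal negative charge. C6 is double-bonded to N5 and bears one hydrogen and a ring methylene group, and a ring methylene group is also the third neighbour of N5. The nitrile `CCC[C:3]#[N:7]` is an open chain: C3 is triple-bonded to N7 and bears a propyl group, and N7 is the terminal atom of the chain.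

C6, the carbon end of the nitrone's double bond, is joined to N7, and O1 is joined to C3. The three-atom unit O1, N5, C6 thus gains a new partner at each end from the two atoms of the cyano group. C6-N5 drops to a single bond, and N7-C3 drops to a double bond. O1-N5 is drawn as a single bond on both sides of the reaction. At the saddle point the reacting atoms O1, C3, N7, C6 and N5 form a ring of five atoms.

The product `CCC[C:3]1=[N:7][C@@H:6]2CCC[N:5]2[O:1]1` contains a new ring of five atoms, which shares the C6-N5 bond with the original ring. The formal charges of the nitrone are absent from it. N5 now bears O1, C6 and a methylene group. C6 is a stereocentre bearing hydrogen, N5, N7 and a methylene group. C3 bears the propyl group and O1, and it is double-bonded to N7.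

Geometries from B3LYP-D3(BJ)/def2-SVP; on them electronic energies in the gas phase, barriers from the separated molecules. From B3LYP/def2-SVP to B3LYP-D3(BJ)/def2-SVP this step's barrier goes from 13.5 kcal/mol to 7.9 kcal/mol: by -5.6 kcal/mol. That move has a median of -6.4 kcal/mol in its class (49 steps computed alike) and runs from -7.1 kcal/mol to -5.6 kcal/mol in eight of ten: this step lies at the upper edge of that span. In eight of ten or more of these steps the class's median, added to the barrier at B3LYP/def2-SVP, gave the barrier at B3LYP-D3(BJ)/def2-SVP to within 0.8 kcal/mol: on a next step of the class computed alike allow for that much. For this step the sum is 7.1 kcal/mol and the barrier at B3LYP-D3(BJ)/def2-SVP 7.9 kcal/mol: 0.8 kcal/mol apart, within the allowance; with nothing added the two barriers lie 5.6 kcal/mol apart; this step is one of the 49 steps counted.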